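Start with what is drawn: `[C@H]1(OC1)[CH2:1]OC(=O)c1ccccc1-c1ccccc1.C1(c2ccccc2C([N:2]1[O:9])=O)=O>>c1(ccccc1C(=O)O[CH:1][C@@H]1OC1)-c1ccccc1.O=C1c2ccccc2C(=O)[N:2]1[OH:9]`. What can be read off these structures? On the left, C1 carries the ester oxygen, the epoxide ring and H1, and O9 is bonded to N2 in the phthalimide oxyl. On the right, the former H1 is bonded to O9. C1-H1 breaks and H1-O9 forms. The reaction is a hydrogen atom transfer to the phthalimide N-oxyl radical.

What could somebody reason from these drawings alone? The forecaster saw the structures, the changing bonds, the method and what was asked, but no number. The forecaster reasoned that the new oxygen-hydrogen bond would be rather weak for such a bond. The forecaster argued that the stabilised radical and the two withdrawing carbonyl groups would make it so, but was mistaken about the carbonyl groups, which make this bond stronger than in an ordinary hydroxylamine. The forecaster judged the carbon-hydrogen bond to be fairly ordinary. The ester oxygen should give the resulting radical only modest help, and the epoxide should add only a little more. The forecaster concluded that the step would be uphill. The forecaster expected a poor polar match between an electrophilic radical and an electron-poor C1. That mismatch should raise the barrier. The forecaster reasoned that the lost zero-point energy of the transferring hydrogen would bring the electronic barrier down. The free-energy correction should be small. An uphill step should have a somewhat late transition state, with H1 past the midpoint and closer to O9. The oxygen-hydrogen distance should be the shorter of the two in absolute terms.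

Before any energy can be judged, its terms must be fixed: counting starts at the complex of both partners, in gas-phase free energy (low modes treated after Grimme, at 298 K and 1 atm). The origin of the energies and structures is the neural network potential OrbMol v2. The potential stands in for ωB97M-V with def2-TZVPD. The electronic energies were corrected by a small network trained on related steps at the potential's target DFT level.

How high is the step? The computation shows a barrier that comes to 21.8 kcal/mol. The blind forecast of 16.0 kcal/mol for the barrier turned out 5.8 kcal/mol too low. The start is one located arrangement of the partners, in one conformer, which need not be the lowest.

And what is the balance of the whole step? It carries a 13.2 kcal/mol reaction energy between the minima at either end, where the products stay together as one complex.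

What of the bond that joins O9 to N2? The structures carry an N2-O9 distance of 1.25 Å at the path's start, an N2-O9 distance of 1.32 Å at the transition state and an N2-O9 distance of 1.36 Å at the product end of the path.

Now the bond that breaks. It shows C1-H1 at 1.09 Å in the path's first minimum and a C1-H1 distance of 1.35 Å at the transition state. The forecast of 1.33 Å for C1-H1 was 0.02 Å too short.

And the bond that forms? Its reference is an H1-O9 distance of 0.97 Å at the path's end, and the saddle point has H1-O9 measuring 1.20 Å in the transition structure. The guess of 1.18 Å for H1-O9 turned out 0.02 Å too short. Thermal terms stem from the uncorrected potential.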